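Reading the groups off the drawing of `C/[N:6]=[CH:1]\[C:8](C)=[C:9](/C)O>>C[N:6]1[CH:1]=[C:8](C)[C@:9]1(C)O`: a methyl group sits on N6, C1 carries a single hydrogen, C8 carries a methyl group, and C9 carries both a methyl group and a hydroxyl group. What is called its class here: steps of two public data sets, computed anew, whose bonds form, break and change in order between the same elements and in the same pattern as this one's.

The reactant is one neutral, open-chain molecule with no formal charges, and its four reacting atoms lie in a row: N6, C1, C8, C9. N6 is double-bonded to C1, C1 is single-bonded to C8, and C8 is double-bonded to C9. That makes the nitrogen end an imine and, with the hydroxyl group on C9, the other end an enol, the two joined through C1-C8. The two ends of the chain, N6 and C9, share no bond in the reactant. There is no second molecule here, and both sides of the arrow hold the same atoms, so the step is an isomerisation.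

C9-N6 forms, joining the two ends of the chain. C9-C8 drops to a single bond. C8-C1 rises to a double bond. C1-N6 drops to a single bond. At the saddle point N6, C1, C8 and C9 make a ring of four atoms. No hydrogen changes its atom: the hydroxyl hydrogen stays on oxygen and the hydrogen on C1 stays there, and the three methyl groups stay on their atoms.

New in the product is a four-membered ring holding one nitrogen and three carbons. N6 now bears three single bonds, and C9 is a stereocentre with four different substituents: hydroxyl, methyl, N6 and C8.

Gas phase, electronic energies, barriers from the minimum at the reactant end of the path; the geometries come from B3LYP-D3(BJ)/def2-SVP. This step's barrier reads 48.1 kcal/mol at B3LYP/def2-SVP and 47.8 kcal/mol at B3LYP-D3(BJ)/def2-SVP, a move by -0.3 kcal/mol. That move has a median of -0.1 kcal/mol in its class (261 steps computed alike) and runs from -0.7 kcal/mol to +0.4 kcal/mol in eight of ten: this step lies inside that span. Between B3LYP/def2-SVP and B3LYP-D3(BJ)/def2-SVP the class's median move is small, -0.1 kcal/mol: on a next step of this class computed alike it is the allowance that counts: 0.6 kcal/mol around the barrier at B3LYP/def2-SVP with the median added, as in eight of ten or more of these steps. On this step itself 48.1 kcal/mol with the median added gives 48.0 kcal/mol, 0.2 kcal/mol from the 47.8 kcal/mol at B3LYP-D3(BJ)/def2-SVP: within that allowance; with nothing added the two barriers lie 0.3 kcal/mol apart; this step is itself among the 261 steps counted.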